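We start with what stays put: every bond on the left of the step is there on the right, and both ends carry one drawing. `COc1cc[c:6](-[c:3]2[c:8](-[c:7]3[c:2]([OH:10])cc(O)c[cH:5]3)[n:1]([CH2:4]CO)n[cH:12]2)[cH:11]c1` We put our finger on C8-C7, the bond joining the five-membered ring to the dihydroxyphenyl ring. The motion is a biaryl-type turn through the plane. Around C8-C7, N1 bears a methylene carbon, C3 bears an aryl ring, C5 bears a hydrogen and C2 bears a hydroxy group. In the flat form C3 lines up with C5, and N1 with C2. All our numbers on this board have one origin. Both energies and geometries were taken from a neural network potential named OrbMol v2.

The forecaster, holding only the drawing and the motion, saw a group on every flanking position but the one carrying H5. In the flat form, the hydroxyl on C2 was pictured pressing against the first methylene of the chain on N1, while H5 was driven into the methoxyphenyl ring on C3. Both contacts looked bad, yet the wider exterior angles of a five-membered ring were judged to relieve them somewhat compared with a six-membered biaryl. The forecaster reasoned that the methoxyphenyl ring could twist further to admit H5, the chain could lift, and bond angles could splay outward, which put the barrier below that of a fully ortho-blocked biaryl but well above that of a single-ortho one. The start was pictured as strongly twisted but short of perpendicular, with some conjugation kept. A contact from the hydroxyl to the chain's terminal oxygen or to the face of the methoxyphenyl ring was thought to steady the start and add to the barrier, as it had to break on the way to planarity.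

Now we go through the run, geometry first and energy after. The potential was trained to match ωB97M-V/def2-TZVPD. At the top the twist about C8-C7 comes to 1°; it is about 65° at the outset and about 60° at the finish. For the twist at the start the guess stood at 66°, about 1° too wide. The torsion C3-C8-C7-C2 measures -179° at the top. At the top C8-C7 measures 1.50 Å; it is 1.47 Å at the outset and 1.47 Å at the finish. The angle C3-C8-C7 reads 126° at the top, against 129° at the outset and 130° at the finish. On the edge where C3 faces C5, the closest contact at the top is C6···H5 at 2.13 Å. The group joined through C6-C3 turns as well. At the top, where N1 meets C2, H4···O10 is down to 2.06 Å. The measure is gas-phase electronic energy, from the starting form. We find a climb of 17.4 kcal/mol to the saddle point. The path was traced from one initial conformer. The guess of 15.0 kcal/mol for the barrier turned out 2.4 kcal/mol too low. The end minus the start comes to 0.1 kcal/mol, and the two count as level. A second flat form, C3 beside C2, was left out.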